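`C[C:4]1=[C:9](c2cccnc2)[CH2:8][S:1](=O)(=O)[CH2:3]1`

A: Start with the bonds. C8-S1 and C3-S1 break, and S1 leaves with its two oxygens as `O=[S:1]=O`. C8-C9 rises to a double bond, C4-C3 rises to a double bond, and C9-C4 drops to a single bond.

B: And the molecule that carries all this?

A: The ring of `C[C:4]1=[C:9](c2cccnc2)[CH2:8][S:1](=O)(=O)[CH2:3]1` has five atoms. The sulfonyl sulfur S1 sits between the two methylene carbons C8 and C3. C9 carries the pyridine ring, C4 carries the methyl group, and the ring's double bond joins those two carbons. What remains is the open chain `C=C(C)C(=C)c1cccnc1`.

B: The two ends of that ring differ, then. Which of C8-S1 and C3-S1 goes further at the saddle point? And how high is that saddle point?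

A: Leave the first question open. The second needs care, since one saddle point can be quoted as several numbers. Which kind of energy do we mean, which level, which medium?

B: Fix a convention, then.

A: Here it is: the level is ωB97M-V/def2-TZVP//B3LYP-D3(BJ)/def2-SVP in the gas phase and the energies are given in electronic energy, unless something else is named; a barrier is counted from the reactant at its lowest located minimum. For this step the calculation gives a barrier of 35.0 kcal/mol in electronic energy above the reactant at its lowest located minimum at ωB97M-V/def2-TZVP//B3LYP-D3(BJ)/def2-SVP in the gas phase.

B: That is the bare electronic energy. Where does the saddle point stand with the zero-point term?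

A: Next comes a barrier of 32.9 kcal/mol in electronic energy with zero-point energy above the reactant at its lowest located minimum at ωB97M-V/def2-TZVP//B3LYP-D3(BJ)/def2-SVP in the gas phase.

B: And in enthalpy?

A: There the step has a barrier of 33.3 kcal/mol in enthalpy above the reactant at its lowest located minimum at ωB97M-V/def2-TZVP//B3LYP-D3(BJ)/def2-SVP in the gas phase.

B: Now free energy, which has choices of its own.

A: The harmonic treatment gives a barrier of 31.8 kcal/mol in free energy (harmonic, 1 atm) above the reactant at its lowest located minimum at ωB97M-V/def2-TZVP//B3LYP-D3(BJ)/def2-SVP in the gas phase. Treating the low modes after Grimme gives a barrier of 32.2 kcal/mol in free energy (low modes after Grimme, 1 atm) above the reactant at its lowest located minimum at ωB97M-V/def2-TZVP//B3LYP-D3(BJ)/def2-SVP in the gas phase.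

B: What about the standard state?

A: The standard state of a free energy in a dissolved system is the reference concentration at which each species has its free energy quoted. On that footing the step has a barrier of 31.8 kcal/mol in free energy (harmonic, 1 M) above the reactant at its lowest located minimum at ωB97M-V/def2-TZVP//B3LYP-D3(BJ)/def2-SVP in the gas phase. With the low modes after Grimme it has a barrier of 32.2 kcal/mol in free energy (low modes after Grimme, 1 M) above the reactant at its lowest located minimum at ωB97M-V/def2-TZVP//B3LYP-D3(BJ)/def2-SVP in the gas phase.

B: Now hold the geometries and change the method. What comes out?

A: Keeping the structures of the saddle point and of the minima on both sides as B3LYP-D3(BJ)/def2-SVP gave them, the barrier in electronic energy above the reactant at its lowest located minimum in the gas phase is 20.6 kcal/mol at B3LYP-D3(BJ)/def2-SVP, 25.2 kcal/mol at B3LYP/6-31G(d), 24.2 kcal/mol at B3LYP-D3(BJ)/6-31G(d), 29.3 kcal/mol at ωB97X-D/def2-SVP and 35.0 kcal/mol at ωB97M-V/def2-TZVP.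

B: Set each against the level of the geometry itself.

A: For the first alternative, in electronic energy in the gas phase, the change from B3LYP-D3(BJ)/def2-SVP to B3LYP/6-31G(d)//B3LYP-D3(BJ)/def2-SVP raises the barrier, counted from the reactant at its lowest located minimum, by 4.6 kcal/mol. For the second, in electronic energy in the gas phase, the change from B3LYP-D3(BJ)/def2-SVP to B3LYP-D3(BJ)/6-31G(d)//B3LYP-D3(BJ)/def2-SVP raises the barrier, counted from the reactant at its lowest located minimum, by 3.6 kcal/mol. For the third, in electronic energy in the gas phase, the change from B3LYP-D3(BJ)/def2-SVP to ωB97X-D/def2-SVP//B3LYP-D3(BJ)/def2-SVP raises the barrier, counted from the reactant at its lowest located minimum, by 8.7 kcal/mol.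

B: Last, the continuum models. What do they do to the barrier?

A: For the first solvent, going from the gas phase to a conductor-like polarizable continuum model of acetonitrile at B3LYP-D3(BJ)/def2-SVP, in electronic energy, raises the barrier, counted from the reactant at its lowest located minimum, by 2.5 kcal/mol, and going from the gas phase to the SMD (solvation model based on density) continuum model of acetonitrile at B3LYP-D3(BJ)/def2-SVP, in electronic energy, raises the barrier, counted from the reactant at its lowest located minimum, by 2.8 kcal/mol. For the second solvent, going from the gas phase to a conductor-like polarizable continuum model of toluene at B3LYP-D3(BJ)/def2-SVP, in electronic energy, raises the barrier, counted from the reactant at its lowest located minimum, by 1.4 kcal/mol, and going from the gas phase to the SMD (solvation model based on density) continuum model of toluene at B3LYP-D3(BJ)/def2-SVP, in electronic energy, raises the barrier, counted from the reactant at its lowest located minimum, by 1.7 kcal/mol.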